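What sits on the reacting atoms? Read the drawing first: `C/[N+:4]([O-:7])=[CH:6]/C1CC1.C/[CH:1]=[CH:8]/C=O>>C[N:4]1[O:7][C@@H:8](C=O)[C@H:1](C)[C@@H:6]1C1CC1`. In the nitrone, N4 carries a methyl group and a formal positive charge, O7 carries a formal negative charge, and C6 carries a hydrogen and a cyclopropyl ring. In the alkene, C1 carries a methyl group and C8 a formyl group.

As drawn, from left to right, this step is a 1,3-dipolar cycloaddition of a nitrone to an alkene.

Which bonds have to change? C6-C1 and O7-C8 form, C6-N4 drops to a single bond, and C1-C8 drops to a single bond. The product then holds a five-membered ring of N4, O7, C8, C1 and C6, with the methyl group on C1 and the formyl group on C8 still in place.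

Before any barrier is quoted, one thing has to be pinned down: which structures does it belong to? The saddle point and the minima on both sides were optimised at B3LYP-D3(BJ)/def2-SVP, and every other level below is a single point on those geometries. At that saddle point the reacting atoms form a ring of five atoms, and its shape is endo, with formyl as the reference group, and s-cis.

Three questions stay open. How high is the barrier at the geometry's own level? What do the other levels give for this one saddle point? And how large is the gap between each of them and the geometry's own level?

The setting, unless another is named: electronic energy, B3LYP-D3(BJ)/def2-SVP, the gas phase, with a barrier measured from the separated molecules. The starting number for this saddle point is a barrier of 6.7 kcal/mol above the separated molecules, in electronic energy at B3LYP-D3(BJ)/def2-SVP in the gas phase.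

What does a sceptic find on asking other levels about the same structures? One single point brings a barrier of 17.3 kcal/mol above the separated molecules, in electronic energy at B3LYP/6-31G(d)//B3LYP-D3(BJ)/def2-SVP in the gas phase. A second comes to a barrier of 14.6 kcal/mol above the separated molecules, in electronic energy at B3LYP-D3(BJ)/def2-TZVP//B3LYP-D3(BJ)/def2-SVP in the gas phase. With another name again, the calculation has a barrier of 15.3 kcal/mol above the separated molecules, in electronic energy at M06-2X/def2-TZVP//B3LYP-D3(BJ)/def2-SVP in the gas phase. The next single point brings a barrier of 12.1 kcal/mol above the separated molecules, in electronic energy at PBE0-D3(BJ)/def2-TZVP//B3LYP-D3(BJ)/def2-SVP in the gas phase. The last of them keeps the basis set of the geometry, with a barrier of 8.1 kcal/mol above the separated molecules, in electronic energy at ωB97X-D/def2-SVP//B3LYP-D3(BJ)/def2-SVP in the gas phase.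

And what of the two ends of the path? The reference is a -23.3 kcal/mol reaction energy between the separate, relaxed molecules of the two sides, in electronic energy at B3LYP-D3(BJ)/def2-SVP in the gas phase. The first two single points bring a -14.0 kcal/mol reaction energy between the separate, relaxed molecules of the two sides, in electronic energy at B3LYP/6-31G(d)//B3LYP-D3(BJ)/def2-SVP in the gas phase and a -13.8 kcal/mol reaction energy between the separate, relaxed molecules of the two sides, in electronic energy at B3LYP-D3(BJ)/def2-TZVP//B3LYP-D3(BJ)/def2-SVP in the gas phase. The remaining three come to a -25.3 kcal/mol reaction energy between the separate, relaxed molecules of the two sides, in electronic energy at M06-2X/def2-TZVP//B3LYP-D3(BJ)/def2-SVP in the gas phase, a -22.9 kcal/mol reaction energy between the separate, relaxed molecules of the two sides, in electronic energy at PBE0-D3(BJ)/def2-TZVP//B3LYP-D3(BJ)/def2-SVP in the gas phase and a -31.5 kcal/mol reaction energy between the separate, relaxed molecules of the two sides, in electronic energy at ωB97X-D/def2-SVP//B3LYP-D3(BJ)/def2-SVP in the gas phase.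

That leaves the third question: how large is each gap in the barrier, taken level by level in the same order?

For the first single point, in electronic energy in the gas phase, the change from B3LYP-D3(BJ)/def2-SVP to B3LYP/6-31G(d)//B3LYP-D3(BJ)/def2-SVP raises the barrier, counted from the separated molecules, by 10.6 kcal/mol. For the second, in electronic energy in the gas phase, the change from B3LYP-D3(BJ)/def2-SVP to B3LYP-D3(BJ)/def2-TZVP//B3LYP-D3(BJ)/def2-SVP raises the barrier, counted from the separated molecules, by 7.9 kcal/mol. Turning to the third, in electronic energy in the gas phase, the change from B3LYP-D3(BJ)/def2-SVP to M06-2X/def2-TZVP//B3LYP-D3(BJ)/def2-SVP raises the barrier, counted from the separated molecules, by 8.6 kcal/mol. Next in line, in electronic energy in the gas phase, the change from B3LYP-D3(BJ)/def2-SVP to PBE0-D3(BJ)/def2-TZVP//B3LYP-D3(BJ)/def2-SVP raises the barrier, counted from the separated molecules, by 5.4 kcal/mol. And finally, in electronic energy in the gas phase, the change from B3LYP-D3(BJ)/def2-SVP to ωB97X-D/def2-SVP//B3LYP-D3(BJ)/def2-SVP raises the barrier, counted from the separated molecules, by 1.4 kcal/mol.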